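`CCC[C:7]([O:9][CH2:5][CH:1]=[CH2:3])=[CH2:2]`

As drawn, one substituent sits on the six reacting atoms of this ether: a propyl group on C7. Besides that group, C7 carries the oxygen O9 and a double bond to the methylene carbon C2, which bears two hydrogens and nothing else. O9 has C5 as its other neighbour, and C5 is a methylene carbon. C5 is joined to C1, a carbon with one hydrogen, and C1 is joined by a double bond to C3, a terminal methylene carbon. The reactant is `C=CCOC(=C)CCC`, or with its reacting atoms labelled, `CCC[C:7]([O:9][CH2:5][CH:1]=[CH2:3])=[CH2:2]`: an open chain with one carbon-carbon double bond on each side of O9, with no ring and no formal charge.

The whole change is written `CCC[C:7]([O:9][CH2:5][CH:1]=[CH2:3])=[CH2:2]>>CCC[C:7](=[O:9])[CH2:2][CH2:3][CH:1]=[CH2:5]`. The two terminal methylene carbons C2 and C3 are joined: C2-C3 forms as a new bond, and O9-C5 breaks in the same step. C7-O9 rises to a double bond, and C2-C7 drops to a single bond. On the other side of the old ether link, C5-C1 rises to a double bond, and C1-C3 drops to a single bond. At the transition state, C2, C7, O9, C5, C1 and C3 make up a ring of six atoms with the shape of a boat.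

The product is `C=CCCC(=O)CCC`, labelled `CCC[C:7](=[O:9])[CH2:2][CH2:3][CH:1]=[CH2:5]`, an open-chain ketone. The propyl group stays on C7, which is now the carbonyl carbon, with O9 as the carbonyl oxygen. The other arm on C7 is a chain of four carbons: C2 and C3, both methylene groups, then C1 with its one hydrogen, then C5 as the new terminal methylene carbon. C3, terminal in the reactant, now stands inside the chain.

45 reactions that we have computed ourselves make up a card of this reaction's class: each, as drawn, a Claisen-type [3,3]-sigmatropic rearrangement of an allyl vinyl or allyl aryl ether, sulfide or amine, each with a path that joins its two ends; all of them are computed here along the path that passes through a boat-shaped saddle point, and start from an allyl vinyl ether with at most one group, at position 2. Energies are electronic energies at ωB97M-V/def2-TZVP//B3LYP-D3(BJ)/def2-SVP in the gas phase; a barrier counts from the minimum at the reactant end of the path. The card's median barrier is 33.2 kcal/mol, and eight of ten of its barriers lie between 26.7 kcal/mol and 35.8 kcal/mol. With each member left out in turn, the median of the others misses its barrier by 2.0 kcal/mol on the mean and comes within two kcal/mol for 62% of them. Made without this reaction, the estimate is 33.1 kcal/mol. The calculation gives a barrier of 35.2 kcal/mol. Against the card's middle eight tenths this barrier lies inside the span. The estimate is 2.1 kcal/mol too low; this miss is about as large as the card's mean error, 2.0 kcal/mol. At the saddle point, C2-C3 measures 2.39 Å to 2.53 Å in eight of ten of the card's reactions, 2.40 Å by the card's estimate and 2.41 Å in the calculation; O9-C5 measures 1.92 Å to 1.97 Å in eight of ten of the card's reactions, 1.94 Å by the card's estimate and 1.94 Å in the calculation. The saddle point is central, judged by how far the bond changes have come.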